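Begin at the reactant end of the path, before any bond has started to change, and accept only what the drawing shows: `Fc1ccc([N:8]=[N+:2]=[N-:5])cc1.C[C:4]#[C:3]c1ccccn1>>C[c:4]1[n:5][n:2][n:8](-c2ccc(F)cc2)[c:3]1-c1ccccn1`. Two molecules stand on the left. One is an azide, a chain of three nitrogens: N8 carries a para-fluorophenyl ring, N2 in the middle carries the formal positive charge, and N5 at the free end carries the formal negative charge. The other is an alkyne whose triple bond joins C3 and C4. C3 carries a pyridine ring, bound through the carbon next to the ring nitrogen, and C4 carries a methyl group. On the right stands one molecule with a five-membered ring of three nitrogens and two carbons. Check the connections atom by atom. The ring runs N8, N2, N5, C4, C3 and back to N8. N8 now holds C3, and N5 now holds C4. So two bonds form, N8-C3 and N5-C4, and every group stays where it stood: the fluorinated ring on N8, the pyridine ring on C3, the methyl group on C4. The drawing gives C3-C4 as a triple bond on the left and as a ring bond on the right.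

The step drawn here, read from left to right, is a 1,3-dipolar cycloaddition of an azide to an alkyne.

A name, though, is no number, and the terms of the count need pinning down. Here the level is B3LYP-D3(BJ)/def2-SVP in the gas phase, energies are told in electronic energy and a barrier is measured from the complex of the two partners, save where something else is named. By bond order is meant the Wiberg bond order in the IAO basis, by charge the IAO charge.

How far apart are N8 and C3, and N5 and C4, on the climb? Once 3% of the stretch of the path in which the bonds change lies behind, the electronic energy at B3LYP-D3(BJ)/def2-SVP in the gas phase has come to 16.9 kcal/mol above the complex of the two partners; N8-C3 measures 2.49 Å (bond order 0.07), N5-C4 measures 2.43 Å (0.09).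

Where does the transition state lie? The transition state is reached at 28% of the stretch of the path in which the bonds change.

How high does the energy stand there? The climb comes out as a barrier of 23.1 kcal/mol at B3LYP-D3(BJ)/def2-SVP in the gas phase, in electronic energy, above the complex of the two partners, with a barrier of 26.6 kcal/mol at ωB97M-V/def2-TZVP//B3LYP-D3(BJ)/def2-SVP in the gas phase, in electronic energy, above the complex of the two partners beside it.

How far have the bond changes come at that saddle point? Judged by how far the bond changes have come at the transition state, 22% on average (under 40% early, over 60% late), the transition state is early; the per cent of the stretch says where it lies on the way, which is another measure. The path has a single stage.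

And past the transition state, what separates N8 from C3, and N5 from C4? Once 73% of the stretch of the path in which the bonds change lies behind, the electronic energy at B3LYP-D3(BJ)/def2-SVP in the gas phase has come to 11.3 kcal/mol below the complex of the two partners; N8-C3 measures 1.80 Å (bond order 0.80), N5-C4 measures 1.49 Å (1.07). At 73% of that stretch the path is not yet at its end: the energy there lies 48.5 kcal/mol above the minimum at the product end of the path. The whole step comes to a reaction energy of -59.8 kcal/mol at B3LYP-D3(BJ)/def2-SVP in the gas phase, in electronic energy, between the minima at the two ends of the path.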